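`c1coc([C:9]#[C:7][CH2:4][S:3][CH:8]=[CH2:2])c1`

Start with the drawing. A furan ring sits on C9, which is joined by a triple bond to C7. C7 carries the methylene carbon C4, and C4 is tied to the sulfur S3. On the far side of S3 stands a vinyl group, with C8 next to sulfur and the methylene end C2 at its tip. Here is the step as drawn: `c1coc([C:9]#[C:7][CH2:4][S:3][CH:8]=[CH2:2])c1>>c1coc([C:9]([CH2:2][CH:8]=[S:3])=[C:7]=[CH2:4])c1`.

Which bonds have to change? Walk along the chain C2, C8, S3, C4, C7, C9 and you count six atoms, so C2-C9 closes across the ends of that chain while S3-C4 breaks. C2-C8 drops to a single bond, and C8-S3 and C4-C7 each rise to a double bond. C7-C9 is drawn triple on the left and double on the right. The step drawn here, read from left to right, is a propargyl Claisen-type [3,3]-sigmatropic rearrangement to an allene.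

What would you expect from these structures alone? The forecaster pictured one continuous shift in one stage through a single cyclic transition state. It argued that sulfur should make the barrier easier to cross than oxygen would. It expected the bending of the linear alkyne to cost a little and the furan ring to help through conjugation. The forecaster judged the barrier from that balance. It expected the weak, long bond S3-C4 to change before C2-C9. The forecaster thought that trading an alkyne for an allene and a carbon-sulfur single bond for a weak double bond would bring a modest driving force, and that the transition state should sit near the middle of the path.

Now follow the path. Before you do, one convention: unless the sentence names something else, read every energy as electronic energy at B3LYP-D3(BJ)/def2-SVP in the gas phase and every barrier as measured from the minimum at the reactant end of the path. One for the bonds as well: bond orders are Wiberg bond orders in the IAO basis.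

Where does the transition state lie? The transition state lies at 48% of the stretch of the path in which the bonds change. Look there at C2-C9 and S3-C4: once 48% of the stretch of the path in which the bonds change lies behind, the electronic energy at B3LYP-D3(BJ)/def2-SVP in the gas phase has come to 21.9 kcal/mol above the minimum at the reactant end of the path; C2-C9 measures 2.11 Å (bond order 0.39), S3-C4 measures 2.29 Å (0.48).

How high is that saddle point? The calculation offers a barrier that comes to 27.9 kcal/mol above the minimum at the reactant end of the path, in electronic energy at ωB97M-V/def2-TZVP//B3LYP-D3(BJ)/def2-SVP in the gas phase. Beside it stands a barrier that comes to 21.9 kcal/mol above the minimum at the reactant end of the path, in electronic energy at B3LYP-D3(BJ)/def2-SVP in the gas phase. The blind forecast of 26.0 kcal/mol for the barrier in electronic energy above the minimum at the reactant end of the path at B3LYP-D3(BJ)/def2-SVP in the gas phase proved 4.1 kcal/mol too high. As for where the saddle point sits, the blind forecast that the transition state would be central holds: at the transition state the two forming and breaking bonds stand, on average, at 45% of their change in bond order; under 40% counts as early and over 60% as late, so it is central; the per cent of the stretch measures something else, the place on the way.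

Do the two bonds change together or one after the other? The blind forecast that S3-C4 would change before C2-C9 along the path has the numbers leaning its way: they put S3-C4 ahead at the transition state, though not by enough on every measure for a firm call. The forecast that the path would run in one stage holds: along the path the bonds change in one stage.

Next, look again at C2-C9 and S3-C4: once 97% of the stretch of the path in which the bonds change lies behind, the electronic energy at B3LYP-D3(BJ)/def2-SVP in the gas phase has come to 1.1 kcal/mol above the minimum at the reactant end of the path; C2-C9 measures 1.57 Å (bond order 0.91), S3-C4 measures 2.89 Å (0.04). From the point at 97% of that stretch the energy has 8.7 kcal/mol yet to fall to the minimum at the product end of the path. The step carries a reaction energy that comes to -7.6 kcal/mol between the minima at the two ends of the path, in electronic energy at B3LYP-D3(BJ)/def2-SVP in the gas phase.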